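`CC[N:6]=[N+:3]=[N-:1].CS(=O)(=O)/[CH:2]=[CH:8]/C`

Five atoms, N1, N3, N6, C2 and C8, make up the ring in which the bonds change, and the reaction as drawn is `CC[N:6]=[N+:3]=[N-:1].CS(=O)(=O)/[CH:2]=[CH:8]/C>>CC[N:6]1[N:3]=[N:1][C@H:2](S(C)(=O)=O)[C@H:8]1C`.

As drawn, from left to right, this step is a 1,3-dipolar cycloaddition of an azide to an alkene.

The azide is ethyl azide, `CC[N:6]=[N+:3]=[N-:1]`: a chain of three nitrogen atoms in which N6 carries the ethyl group, N3 a formal positive charge and the terminal N1 a formal negative charge. The alkene, `CS(=O)(=O)/[CH:2]=[CH:8]/C`, has one substituent on each carbon of its double bond: C2 carries the methylsulfonyl group and C8 a methyl group, and these two groups are drawn on opposite sides of C8-C2. The product, `CC[N:6]1[N:3]=[N:1][C@H:2](S(C)(=O)=O)[C@H:8]1C`, is a single molecule built on a five-membered ring of three adjacent nitrogen atoms and two carbon atoms. Two bonds are new on the product side: N6-C8 forms between the nitrogen bearing the ethyl group and the carbon bearing the methyl group, and N1-C2 forms between the terminal nitrogen and the carbon bearing the sulfonyl group. The C8-C2 bond drops to a single bond, and N6-N3 drops to a single bond as well. The formal charges on N3 and N1 are gone in the product. C2 and C8 are each drawn as a stereocentre with a defined configuration.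

A reaction energy here is the product side's energy less the reactant side's, taken between the separate, relaxed molecules of the two sides; the class is one in which two molecules become one; geometries, harmonic frequencies and energies are all computed at B3LYP-D3(BJ)/def2-SVP in the gas phase; 298.15 K, every species an ideal gas at 1 atm. For this step the calculation gives a reaction energy of -33.2 kcal/mol in electronic energy and of -15.7 kcal/mol in free energy: its correction is +17.5 kcal/mol. +14.6 kcal/mol is the entropy term by itself: two freely moving molecules have become one, which trades translation and rotation for vibration; beside the entropy term stands +2.9 kcal/mol of zero-point energy and thermal enthalpy. Whatever the class, over 22,021 computed steps in which two molecules become one, the largest with 28 non-hydrogen atoms, around a median of +18.1 kcal/mol, four in five of the corrections lie from +16.1 kcal/mol to +19.7 kcal/mol; so a step of no known class is estimated by its electronic reaction energy plus 18.1 kcal/mol, with 2.0 kcal/mol as the margin. That count is mostly of cycloadditions, though, and a whole class of any kind can lie outside its margin, often at about 15 kcal/mol. In this class by itself 636 steps are counted: a median correction of +17.5 kcal/mol, with four in five from +16.6 kcal/mol to +18.5 kcal/mol; this step lies inside that range. For a further step of the class: add 17.5 kcal/mol to its electronic reaction energy to obtain the one in free energy; margin 1.0 kcal/mol, as far as that range reaches from the median; such a margin covers the correction alone and says nothing of how accurate either reaction energy is. For this step the coarser estimate is -15.1 kcal/mol, the computed value -15.7 kcal/mol: 0.6 kcal/mol away, inside the coarser rule's margin of 2.0 kcal/mol. The class's rule on this step: -33.2 kcal/mol plus 17.5 kcal/mol gives -15.7 kcal/mol, which is the computed value to the tenth; here the class's rule comes nearer.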